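In `C[C:6]#[N+:2][C-:1](C)[CH:10]=[C:5](C)[CH3:4]>>C/[CH:6]=[N:2]/[C:1](C)=[CH:10]\[C:5](C)=[CH2:4]`, methyl groups sit on C6, on C1 and on C5, and C5 carries a second methyl group whose carbon, C4, holds H4. As drawn, from left to right, this step is a [1,6] shift of hydrogen from a methyl group, cis to the dipole on the far carbon of the vinyl group, to the nitrile carbon of a C-vinyl nitrile ylide, giving a 2-azatriene. The reactant has a formal positive charge on N2 and a formal negative charge on C1, and C6 is triple-bonded to N2. C10 bears one hydrogen and links C1 to C5, and C5-C10 is drawn as a double bond. The bond H4-C4 breaks and the new bond H4-C6 forms. C5-C10 drops to a single bond, and C4-C5 and C10-C1 each rise to a double bond. The product carries no formal charges: C6 now bears the former H4 and its methyl group and is double-bonded to N2, and C4 is a methylene end. Both barriers start from the reactant at its lowest located minimum; B3LYP-D3(BJ)/def2-SVP, gas phase, is the level of geometries, harmonic frequencies and energies alike; in this class one molecule passes through the saddle point. To the electronic barrier is added the change in zero-point energy, the energy that a molecule's vibrations keep even at absolute zero. The correction of -2.5 kcal/mol carries this step's electronic barrier, 11.2 kcal/mol, to the barrier with zero-point energy, 8.7 kcal/mol. Among 166 steps of this class the correction runs from -2.5 kcal/mol to -2.0 kcal/mol in four cases of five, with -2.2 kcal/mol as its median; the step told here lies at the lower end of that range. Take 2.2 kcal/mol off a further step's electronic barrier to estimate its barrier with zero-point energy; of the class's counted steps at least four in five lay within the margin, 0.3 kcal/mol. Applied here the rule yields 9.0 kcal/mol, the calculation 8.7 kcal/mol; that leaves 0.3 kcal/mol, which is inside the margin.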